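Which bonds change when this nitrile oxide meets this alkyne?

Begin with the groups on the drawing: `C=C[C:2]#[N+:3][O-:7]` carries a vinyl group on C2, and `CO[C:1]#[CH:8]` carries a methoxy group on C1, while its other alkyne carbon, C8, bears one hydrogen. The whole step reads `C=C[C:2]#[N+:3][O-:7].CO[C:1]#[CH:8]>>C=C[c:2]1[n:3][o:7][c:1](OC)[cH:8]1`. The step drawn here, read from left to right, is a 1,3-dipolar cycloaddition of a nitrile oxide to an alkyne. In the nitrile oxide, C2 is triply bonded to N3, N3 bears the positive formal charge and O7 the negative one. Two bonds form: C2-C8 joins the nitrile oxide carbon to the hydrogen-bearing alkyne carbon, and O7-C1 joins the oxygen to the methoxy-bearing carbon. C2-N3 and C8-C1, each drawn triple on the left, stand in the product as bonds of a five-membered ring made of C2, N3, O7, C1 and C8, and that product carries no formal charge.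

The zero of every barrier is the separated molecules; the geometries are those optimised in the gas phase, and a solvent model enters by single-point energies on them; all barriers rest on electronic energies from B3LYP-D3(BJ)/def2-SVP. This step's barrier is 8.6 kcal/mol in the gas phase and 10.7 kcal/mol in a conductor-like polarizable continuum model of acetonitrile, and the shift is +2.1 kcal/mol. In the class as counted, 285 steps, the shift of the barrier has +2.0 kcal/mol as its median and +1.1 kcal/mol to +2.9 kcal/mol as the span of eight in ten; this step belongs to those counted and lies within that span. If a further step of this class is in question, the estimate of the barrier in the conductor-like model of acetonitrile is the value in the gas phase plus 2.0 kcal/mol; the margin that goes with the estimate is 0.9 kcal/mol, the span's greatest distance from the median; the margin tells how well the one medium's barrier can stand in for the other's, nothing on the continuum model's accuracy. This step's barrier by the rule is 8.6 kcal/mol plus 2.0 kcal/mol, which is 10.6 kcal/mol, beside 10.7 kcal/mol computed in the conductor-like model of acetonitrile; the gap, 0.1 kcal/mol, lies inside the margin; had nothing been added, 2.1 kcal/mol would lie between the two.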